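I start from what is drawn. The reactant is `Fc1c(F)c(F)c(/[CH:1]=[CH:5]/[CH2:2][O:4][C:9]#[N:6])c(F)c1F`. C1 carries the pentafluorophenyl ring and is doubly bonded to C5. C5 is joined to the methylene carbon C2. C2 holds O4, and O4 holds the cyano carbon C9 with its terminal N6. So I have an allyl unit, C1, C5 and C2, and a three-atom cyanate unit, O4, C9 and N6, tied at one end.

The product is `Fc1c(F)c(F)c([C@@H:1]([N:6]=[C:9]=[O:4])[CH:5]=[CH2:2])c(F)c1F`. I compare atom by atom. N6-C1 forms. O4-C2 breaks. C2-C5 rises to a double bond. C5-C1 drops to a single bond. C9-O4 rises to a double bond. N6-C9 drops to a double bond. The cyanate has turned into an isocyanate, and the nitrogen now sits on the carbon next to the fluorinated ring. The vinyl group is left at the other end.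

I count the reacting atoms: C1, C5, C2, O4, C9, N6. At the saddle point they form a ring of six atoms. One step, one saddle point.

How high is this saddle point? How does the number depend on the level that is asked? I fix the convention now: the level is B3LYP-D3(BJ)/def2-SVP in the gas phase and the energies are given in electronic energy, unless something else is named; a barrier is counted from the reactant at its lowest located minimum.

The geometry's own level comes first, and the calculation finds a barrier in electronic energy above the reactant at its lowest located minimum at B3LYP-D3(BJ)/def2-SVP in the gas phase that comes to 13.5 kcal/mol. For the whole step it returns a reaction energy of -25.6 kcal/mol in electronic energy between the separate, relaxed molecules of the two sides at B3LYP-D3(BJ)/def2-SVP in the gas phase.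

Now the single points, one level after another. I take the next level and get a barrier in electronic energy above the reactant at its lowest located minimum at PBE0-D3(BJ)/def2-TZVP//B3LYP-D3(BJ)/def2-SVP in the gas phase that comes to 15.2 kcal/mol. Against the starting value, in electronic energy in the gas phase, the change from B3LYP-D3(BJ)/def2-SVP to PBE0-D3(BJ)/def2-TZVP//B3LYP-D3(BJ)/def2-SVP raises the barrier, counted from the reactant at its lowest located minimum, by 1.7 kcal/mol. The two sides are separated by a reaction energy of -24.6 kcal/mol in electronic energy between the separate, relaxed molecules of the two sides at PBE0-D3(BJ)/def2-TZVP//B3LYP-D3(BJ)/def2-SVP in the gas phase.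

One level remains. What does it make of the same step? The computed result is a barrier in electronic energy above the reactant at its lowest located minimum at ωB97X-D/def2-TZVP//B3LYP-D3(BJ)/def2-SVP in the gas phase that comes to 18.5 kcal/mol. The two sides now come with a reaction energy of -24.6 kcal/mol in electronic energy between the separate, relaxed molecules of the two sides at ωB97X-D/def2-TZVP//B3LYP-D3(BJ)/def2-SVP in the gas phase. As for the barrier's shift, in electronic energy in the gas phase, the change from B3LYP-D3(BJ)/def2-SVP to ωB97X-D/def2-TZVP//B3LYP-D3(BJ)/def2-SVP raises the barrier, counted from the reactant at its lowest located minimum, by 5.0 kcal/mol.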